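Let us start with what we can read off the drawing. On one side of the board we have the furan `Br[c:5]1[cH:2][cH:7]o[cH:3]1`, the same in both reactions. Its bromine stands on C5, and C5 is bonded directly to C3. C3 and C7 are the two carbons on either side of the ring oxygen, and these are the furan carbons that take new bonds. On the other side we write `[CH2:8]=[C:9](F)C(=O)OC` for the fluoro member and `[CH2:8]=[C:9](Cl)C(=O)OC` for the chloro member. In each of them, C8 is the bare methylene end, while C9 carries the ester group and the halogen. C7-C8 and C3-C9 are the two bonds that form, and the reacting atoms make a ring of six atoms at the transition state, which in both members is endo, with the ester carbonyl s-cis to the C8-C9 double bond.

So we have one change, the halogen, and it stands directly on C9, an atom at one end of a forming bond. What did the structures alone suggest about it? The forecaster pictured electron density building at C9. The forecaster argued that chlorine would withdraw through the bonds, give little back into the double bond and lower the acceptor orbital of the alkene. It reasoned that fluorine would push its lone pairs into the double bond and raise that orbital. The forecaster thought that this would make C9 a poorer host for added density. From this the forecaster expected the chloro member to have the lower barrier, and it guessed a figure for the gap.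

Our convention for the board is simple: energies are given in electronic energy at ωB97M-V/def2-TZVP//B3LYP-D3(BJ)/def2-SVP in the gas phase, unless something else is named, and a barrier is counted from the separated molecules. The blind forecast that the chloro member would have the lower barrier holds: the barrier in electronic energy above the separated molecules at ωB97M-V/def2-TZVP//B3LYP-D3(BJ)/def2-SVP in the gas phase for the fluoro member, 19.4 kcal/mol, is higher than that for the chloro member, 17.7 kcal/mol.

Then the gap between our two members. The barrier in electronic energy above the separated molecules at ωB97M-V/def2-TZVP//B3LYP-D3(BJ)/def2-SVP in the gas phase of the chloro member lies 1.7 kcal/mol below that of the fluoro member. The blind forecast of 1.8 kcal/mol for the gap by which the chloro member would lie below the other, both barriers taken in electronic energy above the separated molecules at ωB97M-V/def2-TZVP//B3LYP-D3(BJ)/def2-SVP in the gas phase, came out 0.1 kcal/mol too large, which counts as a hit.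

Now we look at each transition state, and the bond orders are of Wiberg's kind, in the IAO basis, at B3LYP-D3(BJ)/def2-SVP. The halogen stands on C9. The next bond for us to ask about is C3-C9. C3-C9 at the transition state of the fluoro member, 2.29 Å, is shorter than that bond at the transition state of the chloro member, 2.42 Å. The other forming bond runs from C7 to the methylene end. C7-C8 at the transition state of the chloro member, 1.91 Å, is shorter than that bond at the transition state of the fluoro member, 1.97 Å.

Let us now stay inside one member at a time. For the fluoro member, we note that C7-C8 at the transition state of the fluoro member, 1.97 Å, is shorter than C3-C9, 2.29 Å. Turning to the chloro member, we find that C3-C9 at the transition state of the chloro member, 2.42 Å, is longer than C7-C8, 1.91 Å. At the transition state of the chloro member, C3-C9 is less advanced than C7-C8. The two members are about the same in the share of its change in bond order that C7-C8 has made and the share of its change in bond order that C3-C9 has made, all at the transition state. The transition state is central in both members.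

We still have the end of the step to write down. The reaction energy in electronic energy between the separate, relaxed molecules of the two sides at ωB97M-V/def2-TZVP//B3LYP-D3(BJ)/def2-SVP in the gas phase for the fluoro member, -16.9 kcal/mol, and that for the chloro member, -17.0 kcal/mol, are about the same.

Does the C7-C8 distance at the transition state go along with the barrier here?

In this pair the lower barrier in electronic energy above the separated molecules at ωB97M-V/def2-TZVP//B3LYP-D3(BJ)/def2-SVP in the gas phase goes with the shorter C7-C8 distance at the transition state.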